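Which bonds have to be made and which broken, between which labelled atoms, in the step `c1c[cH:8][n:1][n:9][cH:6]1.C[C:3]#[C:4]Br>>C[c:3]1[cH:6]cc[cH:8][c:4]1Br.[N:9]#[N:1]`?

The step drawn here, read from left to right, is a Diels-Alder reaction of a triazine or pyridazine with an alkyne in which dinitrogen leaves in the same kinetic step. From the saddle point the path followed at this level leads down to the aromatic ring and dinitrogen and passes the bicyclic adduct's geometry without stopping at a minimum.

Two carbon-carbon bonds have to be made, C6-C3 and C8-C4, and two carbon-nitrogen bonds have to be broken, C6-N9 and N1-C8. On the left stand two molecules. One is pyridazine, `c1c[cH:8][n:1][n:9][cH:6]1`, a six-membered aromatic ring of four carbon atoms and two neighbouring nitrogen atoms. The other is `C[C:3]#[C:4]Br`, an alkyne of three carbons with a bromine at one end of the triple bond and a methyl group at the other. In the labelled drawing N9 and N1 are the ring nitrogens, and C6 and C8 are the ring carbons bonded to them, each carrying one hydrogen. C3 carries the methyl group and C4 the bromine. On the right stand two molecules as well. One is `C[c:3]1[cH:6]cc[cH:8][c:4]1Br`, toluene with a bromine on the ring carbon next to the methyl group, its ring made of six carbon atoms. The triple bond C3-C4 of the alkyne is a ring bond there. The other is dinitrogen, `[N:9]#[N:1]`, made of N9 and N1 joined by a triple bond.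

The level is B3LYP-D3(BJ)/def2-SVP in the gas phase, for geometries and harmonic frequencies too; a reaction energy here is the product side's energy less the reactant side's, taken between the separate, relaxed molecules of the two sides; in this class two molecules become two others; 298.15 K, every species an ideal gas at 1 atm. This step has an electronic reaction energy of -102.4 kcal/mol; in free energy it stands at -100.2 kcal/mol: a correction of +2.2 kcal/mol. By itself the entropy term is +1.6 kcal/mol: no molecule is gained or lost, so little free motion is traded for vibration or back; zero-point energy and thermal enthalpy make up the other +0.6 kcal/mol of the correction. Whatever the class, over 2,071 computed steps in which two molecules become two others, the largest with 23 non-hydrogen atoms, the median correction is +1.9 kcal/mol, four in five from +0.1 kcal/mol to +3.7 kcal/mol; where no class is known, add 1.9 kcal/mol to the electronic reaction energy and keep a margin of 1.8 kcal/mol. A step run backwards has the opposite correction, though, so that estimate holds only for steps like those counted. Narrowed to this class (156 counted steps) the median correction is +3.9 kcal/mol and four in five fall between +2.1 kcal/mol and +4.9 kcal/mol; this step lies inside that range. For a further step of the class: add 3.9 kcal/mol to its electronic reaction energy to obtain the one in free energy; margin 1.8 kcal/mol, that range's farthest reach from its median; both margins are on the correction between the two kinds of energy, neither on the level's own error. On this step, by the count of molecules alone, -102.4 kcal/mol plus 1.9 kcal/mol gives -100.5 kcal/mol, 0.3 kcal/mol from the computed -100.2 kcal/mol: inside the count's margin of 1.8 kcal/mol. Worked with the class's median, -102.4 kcal/mol plus 3.9 kcal/mol comes to -98.5 kcal/mol, 1.7 kcal/mol from the computed -100.2 kcal/mol, inside the class's margin of 1.8 kcal/mol; on this step the rule by the count of molecules is the closer of the two.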